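`c1ccc([N+:4](=[CH2:3])[O-:1])cc1.CO[CH:5]=[CH2:6]`

Two bonds have to be made in this step, C3-C5 and O1-C6, and no bond is drawn as broken outright: `c1ccc([N+:4](=[CH2:3])[O-:1])cc1.CO[CH:5]=[CH2:6]>>CO[C@@H:5]1[CH2:3][N:4](c2ccccc2)[O:1][CH2:6]1`. In the same step C3-N4 drops to a single bond, and C5-C6 drops to a single bond. As drawn, from left to right, this step is a 1,3-dipolar cycloaddition of a nitrone to an alkene.

The nitrone `[CH2:3]=[N+:4]([O-:1])c1ccccc1` carries the phenyl ring on N4. As drawn, N4 bears the formal positive charge, O1 bears the formal negative charge, and C3 is a methylene end joined to N4 by the double bond. In the alkene `[CH2:6]=[CH:5]OC`, C5 bears the methoxy group and C6 is a methylene end. The phenyl ring stays on N4 and the methoxy group stays on C5 from one side of the arrow to the other.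

The product `CO[C@H:5]1[CH2:6][O:1][N:4](c2ccccc2)[CH2:3]1` is a ring of five atoms, drawn with no formal charges. In it, C3 links N4 with C5, C6 links C5 with O1, and N4 remains bonded to O1. The calculation follows the exo transition state, in which the reacting atoms form a ring of five atoms.

For what follows, unless the sentence names something else, read every energy as electronic energy at B3LYP-D3(BJ)/def2-SVP in the gas phase and every barrier as measured from the complex of the two partners. In this account the bond orders are of Wiberg's kind, in the IAO basis.

How far apart do C3 and C5 stand on the climb, and O1 and C6? The point at 2% of the stretch of the path in which the bonds change has an electronic energy at B3LYP-D3(BJ)/def2-SVP in the gas phase of 6.6 kcal/mol above the complex of the two partners, with 2.66 Å for C3-C5 (bond order 0.06), 2.58 Å for O1-C6 (0.05).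

How high does the climb go? The step has a barrier that comes to 17.7 kcal/mol above the complex of the two partners, in electronic energy at B3LYP-D3(BJ)/def2-SVP in the gas phase, alongside a barrier that comes to 21.0 kcal/mol above the complex of the two partners, in electronic energy at ωB97M-V/def2-TZVP//B3LYP-D3(BJ)/def2-SVP in the gas phase.

Where does the transition state lie? 49% of the stretch of the path in which the bonds change lies before the transition state. How far have the bond changes come there? Judged by how far the bond changes have come at the transition state, 40% on average (under 40% early, over 60% late), the transition state is central; the per cent of the stretch says where it lies on the way, which is another measure. Along the path the bonds change in one stage.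

At the saddle point the atoms to look at are again C3 and C5, then O1 and C6. There, the point at 49% of the stretch of the path in which the bonds change has an electronic energy at B3LYP-D3(BJ)/def2-SVP in the gas phase of 17.7 kcal/mol above the complex of the two partners, with 2.13 Å for C3-C5 (bond order 0.42), 2.11 Å for O1-C6 (0.36).

From the point at 49% of that stretch the energy has 40.3 kcal/mol yet to fall to the minimum at the product end of the path. The calculation gives a -22.6 kcal/mol reaction energy between the minima at the two ends of the path, in electronic energy at B3LYP-D3(BJ)/def2-SVP in the gas phase.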